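Start at the reactant end of the path, with the ring on the left of the scheme: `CN(C)C(=O)[C:7]1=[CH:9][C@H:1](C)[S:6](=O)(=O)[CH2:5]1>>CN(C)C(=O)[C:7](/[CH:9]=[CH:1]\C)=[CH2:5].O=[S:6]=O`. The starting material is a five-membered ring of four carbons and one sulfur, and the sulfur carries two oxygens. Go round it as you would when checking a drawing. S6 is bonded to C5, a plain methylene carbon with two hydrogens. C5 is bonded to C7, which carries the dimethylamide group. C7 is double-bonded to C9, which has one hydrogen. C9 is bonded to C1, which carries the methyl group and one hydrogen, and C1 is bonded back to S6. The two ring carbons next to sulfur are therefore C1 and C5, and the double bond lies on the far side of the ring from S6.

The step drawn here, read from left to right, is a cheletropic loss of sulfur dioxide from a 3-sulfolene to a diene.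

On the right stand two molecules: an open-chain diene and sulfur dioxide, which holds S6 and its two oxygens. Lay the two sides against each other and the list of changes can be read straight off. C1-S6 breaks. C5-S6 breaks. C1-C9 rises to a double bond. C7-C5 rises to a double bond. C9-C7 drops to a single bond. The four carbons C5, C7, C9 and C1 stay linked as a chain, the methyl group stays on C1, and the dimethylamide group stays on C7. C5 ends up as a methylene end of the diene.

A chemist holding this drawing has three things to ask. How high is the top of the climb between the two ends? Where on the path does that top lie? And do the two carbon-sulfur bonds go together or one after the other?

For the numbers that come next, the level is B3LYP-D3(BJ)/def2-SVP in the gas phase and the energies are given in electronic energy, unless something else is named; a barrier is counted from the minimum at the reactant end of the path. For the bonds, the bond orders are of Wiberg's kind, in the IAO basis and the charges are IAO charges.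

The place to look in the molecule is the pair of bonds to sulfur. 1% into the stretch of the path in which the bonds change, the electronic energy at B3LYP-D3(BJ)/def2-SVP in the gas phase stands at 4.5 kcal/mol above the minimum at the reactant end of the path; C1-S6 is 1.93 Å long (bond order 0.68), C5-S6 is 1.88 Å long (0.71).

Now turn to the shape of the whole route. Is there any resting place on the way across, some species a chemist could hope to catch? The path has a single stage.

How high is the top? In the calculation the climb comes out as a barrier in electronic energy above the minimum at the reactant end of the path at B3LYP-D3(BJ)/def2-SVP in the gas phase that comes to 22.1 kcal/mol. Beside it stands a barrier in electronic energy above the minimum at the reactant end of the path at ωB97M-V/def2-TZVP//B3LYP-D3(BJ)/def2-SVP in the gas phase that comes to 37.6 kcal/mol.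

And where does that top lie? The transition state comes at 53% of the stretch of the path in which the bonds change, and judged by how far the bond changes have come, the transition state is central.

That leaves the pair of carbon-sulfur bonds. C1-S6 is half changed at 43% of the stretch of the path in which the bonds change, and C5-S6 is half changed at 50% of that stretch.

Beyond the transition state, look again at the sulfur and the two carbons that held it. How much of each bond is left there? 75% into the stretch of the path in which the bonds change, the electronic energy at B3LYP-D3(BJ)/def2-SVP in the gas phase stands at 18.2 kcal/mol above the minimum at the reactant end of the path; C1-S6 is 2.63 Å long (bond order 0.12), C5-S6 is 2.53 Å long (0.17). At 75% of that stretch the path is not yet at its end: the energy there lies 16.7 kcal/mol above the minimum at the product end of the path. The calculation gives a reaction energy of 1.5 kcal/mol in electronic energy between the minima at the two ends of the path at B3LYP-D3(BJ)/def2-SVP in the gas phase. On the same geometries the more reliable ωB97M-V/def2-TZVP gives this step a reaction energy of +14.8 kcal/mol.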